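`COC[C:7]#[CH:9].C[S:2][OH:6]`

Notes on this one: a methoxymethyl group sits on C7 of a terminal alkyne, C9 carries its own hydrogen, and the sulfenic acid has a methyl group on S2 and H6 on O6: `COC[C:7]#[CH:9].C[S:2][OH:6]>>COC/[CH:7]=[CH:9]/[S@@:2](C)=[O:6]`. As drawn, from left to right, this step is a syn addition of a sulfenic acid to an alkyne over five centres, giving the vinyl sulfoxide. Two bonds form: C9-S2 puts sulfur on the terminal carbon, and C7-H6 puts the acid's hydrogen on the carbon with the methoxymethyl group. O6-H6 breaks, and the sulfur-oxygen bond is drawn double in the product. C7-C9 is triple in the alkyne and double in the product. New there: S2 bears methyl, O6 and the vinyl carbon C9, while C7 and C9 each hold one hydrogen, with the methoxymethyl group and sulfur drawn trans across C7-C9. On geometries from B3LYP-D3(BJ)/def2-SVP throughout: electronic energies in the gas phase, with barriers from the separated molecules. This step's barrier is 7.3 kcal/mol at B3LYP-D3(BJ)/def2-SVP and 12.9 kcal/mol at ωB97M-V/def2-TZVP: it moves by +5.6 kcal/mol. In its class 338 steps are computed alike, median move +6.1 kcal/mol; eight of ten of those steps lie between +5.4 kcal/mol and +6.8 kcal/mol: this step lies inside that span. Take the barrier at B3LYP-D3(BJ)/def2-SVP of a next step computed alike and add the median of its class; the barrier at ωB97M-V/def2-TZVP should lie within 0.7 kcal/mol of that: for eight of ten or more of the counted steps the allowance was enough. This step's own barriers, 7.3 kcal/mol at B3LYP-D3(BJ)/def2-SVP and 12.9 kcal/mol at ωB97M-V/def2-TZVP, differ by 5.6 kcal/mol; the sum with the median is 13.4 kcal/mol, 0.5 kcal/mol the distance left: within the allowance. This step is one of the 338 steps counted.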